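Question: for the cycloaddition `Cl[C:7]([CH:2]=[CH2:6])=[CH2:4].O=C/[CH:5]=[CH:8]/C(F)(F)F>>O=C[C@H:5]1[CH2:4][C:7](Cl)=[CH:2][CH2:6][C@@H:8]1C(F)(F)F`, what did a forecast made from the structures alone say about the barrier, the two forming bonds and the position of the transition state, and what does the calculation give on each point?

The forecaster thought at once of a ring closure in a single event, with electrons expected to flow from the four-carbon unit toward the alkene of the enal. The forecaster reasoned that an aldehyde group on C5 and a trifluoromethyl group on C8 should make that alkene hungry for electrons. It reasoned that the chlorine on C7 would act as a weak donor through its lone pair, and that C4 should then be the end of the diene readier to attack. The forecaster judged that C8 would be the end of the alkene readier to be attacked, since the aldehyde was thought to polarise the double bond that way. The forecaster concluded that these two preferences would call for another pairing than the one drawn, so that the electronic match should be only partial. The forecaster argued that this mismatch should keep the barrier from going very low, and it expected a value somewhat below that of a pair without such groups. As to geometry, the forecaster expected the bond to C8 to be the shorter of the two new bonds, and it expected the other to trail somewhat. The forecaster inferred that both contacts would still stand well above a single-bond length, so the saddle point should lie early on the path.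

Now the structures and the calculation. To fix the names, partner A is `[CH2:6]=[CH:2][C:7](=[CH2:4])Cl`, which bears C2, C4, C6 and C7, and partner B is `O=C/[CH:5]=[CH:8]/C(F)(F)F`, which bears C5 and C8. As drawn, C6-C8 forms and C4-C5 forms, which closes a six-membered carbocycle. C6-C2 drops to a single bond, C7-C4 drops to a single bond, C8-C5 drops to a single bond, and C2-C7 rises to a double bond. At the saddle point the reacting atoms form a ring of six atoms, in the endo arrangement with the diene s-cis, and the optimised structure has a single imaginary frequency of 398i cm-1.

The geometry comes next, one contact at a time. The bond at the carbon that carries the trifluoromethyl group shows a C6-C8 distance of 2.16 Å at the transition state. The forecast of 2.15 Å for C6-C8 was 0.01 Å too short, which counts as a hit. At the carbon that carries the aldehyde group the calculation finds a C4-C5 distance of 2.44 Å. For this second contact, the forecast of 2.30 Å for C4-C5 was 0.14 Å too short, which counts as a hit. Both close to the same value in the ring: a C6-C8 distance of 1.54 Å at the product end of the path and a C4-C5 distance of 1.54 Å.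

How far have the bonds come at the saddle point? A word on definitions: bond orders are Wiberg bond orders in the IAO basis and charges are IAO charges, at B3LYP-D3(BJ)/def2-SVP. In these terms C6-C8 stands at 39% of its change in bond order at the transition state, and C4-C5 stands at 25% of its change in bond order. Over the pair, the two forming bonds have made 32% of their change in bond order on average. The charge moved between the molecules is also on hand: partner A has given up 0.14 e of charge at the transition state. On the position along the path, the blind forecast that the transition state would be early holds: the saddle point is early.

What remains is the height of the saddle point. For the energies, the level is ωB97M-V/def2-TZVP//B3LYP-D3(BJ)/def2-SVP in the gas phase and the energies are given in electronic energy, unless something else is named; a barrier is counted from the separated molecules. The ring closure itself comes with a reaction energy in electronic energy between the separate, relaxed molecules of the two sides at ωB97M-V/def2-TZVP//B3LYP-D3(BJ)/def2-SVP in the gas phase that comes to -50.6 kcal/mol. At the level of the geometry one obtains a barrier of 6.8 kcal/mol in electronic energy above the separated molecules at B3LYP-D3(BJ)/def2-SVP in the gas phase. The refined single-point energies yield a barrier of 14.3 kcal/mol in electronic energy above the separated molecules at ωB97M-V/def2-TZVP//B3LYP-D3(BJ)/def2-SVP in the gas phase. Against that value, the blind forecast of 17.0 kcal/mol for the barrier in electronic energy above the separated molecules at ωB97M-V/def2-TZVP//B3LYP-D3(BJ)/def2-SVP in the gas phase was 2.7 kcal/mol too high.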